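For the bonds to be made and broken, start from the labelled drawing: `C/[N:7]=[C:9](\c1cc(F)cc(F)c1)[N:6]=[N+:3]=[N-:5]>>C[n:7]1[c:9](-c2cc(F)cc(F)c2)[n:6][n:3][n:5]1`. The step drawn here, read from left to right, is an azide-tetrazole ring closure. One bond has to be made, N7-N5, and none has to be broken. The reactant carries a methyl group on N7, N7 is double-bonded to C9, and C9 holds the azide through N6. In that azide the three nitrogens run N6, N3, N5, with a formal positive charge on the central N3 and a formal negative charge on the terminal N5. C9 also carries a phenyl ring with a fluorine at each of its two meta positions. The new bond joins the negatively charged end of the azide, N5, to N7, the imine nitrogen that bears the methyl group. Both formal charges are gone in the drawn product. The product is a tetrazole, a five-membered ring of one carbon and four nitrogens. In its drawn form with alternating bonds, N7-C9 and N6-N3 each drop to a single bond and C9-N6 rises to a double bond. Nothing was optimised in a solvent model: the gas-phase geometries are kept, and the energy in such a model is computed on them as they are; one level serves throughout, B3LYP-D3(BJ)/def2-SVP, and the energies are electronic; every barrier is taken from the reactant at its lowest located minimum. For this step the calculation gives a barrier of 13.2 kcal/mol in the gas phase and of 12.9 kcal/mol in a conductor-like polarizable continuum model of toluene; that makes a shift of -0.3 kcal/mol. In the class as counted, 414 steps, this change of medium moves the barrier by -0.6 kcal/mol in the median; -0.9 kcal/mol to -0.2 kcal/mol covers eight of ten steps; this step belongs to those counted and lies within that span. Where a further step of this class comes in, the barrier in the conductor-like model of toluene is estimated as the one in the gas phase less 0.6 kcal/mol; that estimate has a margin of 0.4 kcal/mol, the farthest that the span runs from its median; the margin tells how well the one medium's barrier can stand in for the other's, nothing on the continuum model's accuracy; the margin of this class is larger than half of its median shift (0.4 kcal/mol against 0.6 kcal/mol): in eight of ten counted steps the barrier shifts the same way, by -0.9 kcal/mol at one end and -0.2 kcal/mol at the other. On the present step 13.2 kcal/mol less 0.6 kcal/mol comes out at 12.6 kcal/mol; in the conductor-like model of toluene the calculation finds 12.9 kcal/mol; the gap, 0.3 kcal/mol, lies inside the margin; with nothing taken off the gap would be the same, 0.3 kcal/mol.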